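The forecaster could see the structures and the list of bonds that change, and it could see no number of the calculation. The reaction as drawn is `C[C:5](C)([OH:1])[C@H:7](N)[CH2:8]O>>C[C:5](C)([CH2:8]O)[C@@H:7](N)[OH:1]`. In the reactant, C5 bears two methyl groups and the hydroxyl oxygen O1, while C7 bears the amino group and the hydroxymethyl carbon C8. In the product, O1 sits on C7 and C8 sits on C5. C5-O1 and C7-C8 break, and C5-C8 and C7-O1 form. The hydroxyl group and the hydroxymethyl group swap places between C5 and C7.

What should such a swap cost? The forecaster pictured both migrating groups bridging the two central carbons at once in a single four-centre arrangement. It assumed no charged or radical intermediate along the way. It reasoned that no pi system would be there to spread the bridging electrons. It concluded that the transition state would have to pay for two partly broken sigma bonds at once. It expected the oxygen to bridge somewhat more easily, since its lone pairs could help hold the arrangement. It reasoned that the hydroxymethyl carbon would have only a sigma bond's worth of electrons for bridging, and that this would keep the cost up. It expected a little help from the amino group on C7 and from the two methyl groups on C5, and it judged the barrier to lie somewhat under the worst purely alkyl cases.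

Where should the saddle point lie? The forecaster expected a modest overall energy change, and it concluded that the transition state should sit near the middle of the path. It expected C5-O1 and C7-C8 to stand roughly midway in their breaking, and it guessed a length for each.

What does the saddle point look like in the calculation? The optimised structure has a single imaginary frequency of 837i cm-1. The reacting atoms form a ring of four atoms at the transition state.

How long is the carbon-carbon bond on its way out? The computed path has C7-C8 at 1.54 Å at the reactant end of the path and C7-C8 at 2.20 Å at the transition state. The forecast of 2.10 Å for C7-C8 is 0.10 Å shorter than the calculated value and counts as a hit.

And the carbon-oxygen bond on its way out? Here the optimised structures have C5-O1 at 1.44 Å at the reactant end of the path and C5-O1 at 2.19 Å at the transition state. The forecast of 1.95 Å for C5-O1 is 0.24 Å shorter than the calculated value.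

What of the two new bonds? The saddle point has C5-C8 at 2.21 Å and C7-O1 at 2.23 Å. Their end values are C5-C8 at 1.55 Å at the product end of the path and C7-O1 at 1.42 Å.

The bond orders are of Wiberg's kind, in the IAO basis and the charges are IAO charges, at B3LYP-D3(BJ)/def2-SVP. On that footing, how far has each bond come? C7-C8 has covered 70% of the way to its product bond order at the transition state, and C5-O1 has covered 80% of the way to its product bond order. By this measure, both bonds are further along in their breaking than the forecast of roughly midway. C5-C8 has covered 31% of the way to its product bond order, and C7-O1 has covered 16% of the way to its product bond order. On average the four forming and breaking bonds stand at 49% of their change in bond order. The blind forecast that the transition state would be central holds: the saddle point is central.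

How do the bonds stand against each other? In the pair on their way out, the bond order of C7-C8 at the transition state, 0.30, is larger than that of C5-O1, 0.21. In the new pair, the bond order of C7-O1 at the transition state, 0.16, is smaller than that of C5-C8, 0.30. Along the reaction coordinate, along the path C5-O1 changes before C7-O1, and along the path C7-O1 lags behind C7-C8.

What happens to the charges on the two migrating atoms? The oxygen carries -0.55 e on O1 at the reactant end of the path and -0.86 e on O1 at the transition state. The migrating carbon carries -0.03 e on C8 at the reactant end of the path and -0.12 e on C8 at the transition state.

How high is the climb? Barriers are counted from the minimum at the reactant end of the path; unless something else is named they are given in electronic energy, in the gas phase, at ωB97M-V/def2-TZVP//B3LYP-D3(BJ)/def2-SVP. Between the two ends, the calculation has a reaction energy in electronic energy between the minima at the two ends of the path at ωB97M-V/def2-TZVP//B3LYP-D3(BJ)/def2-SVP in the gas phase that comes to -3.1 kcal/mol. The barrier in electronic energy above the minimum at the reactant end of the path in the gas phase, always with the saddle point and the minima on both sides as optimised at B3LYP-D3(BJ)/def2-SVP, comes to 94.5 kcal/mol at B3LYP-D3(BJ)/def2-SVP, 99.2 kcal/mol at M06-2X/def2-TZVP and 97.4 kcal/mol at ωB97M-V/def2-TZVP. The blind forecast of 62.0 kcal/mol for the barrier in electronic energy above the minimum at the reactant end of the path at ωB97M-V/def2-TZVP//B3LYP-D3(BJ)/def2-SVP in the gas phase lies 35.4 kcal/mol under the calculated value.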